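Let us begin with what the forecaster can see and what it cannot. It has the structures, the bonds that change, the level, the medium and the question, and it has no number of the calculation. We put the step on the board as it is drawn: `CO[c:7]1o[cH:9][cH:4][cH:6]1.CC(C)OC[CH:2]=[O:5]>>CO[C@:7]12O[C@H:9]([CH:4]=[CH:6]1)[C@@H:2](COC(C)C)[O:5]2`.

The step drawn here, read from left to right, is a hetero-Diels-Alder reaction of a diene with a heterodienophile. Partner A is `CO[c:7]1[cH:6][cH:4][cH:9]o1`, which bears C4, C6, C7 and C9, and partner B is `CC(C)OC[CH:2]=[O:5]`, which bears C2 and O5.

Let us read the drawing slowly. C7 carries the methoxy group and the ring oxygen, and C9 is the other ring carbon bonded to that oxygen. C2 and O5 are the carbon and the oxygen of the aldehyde group. Two bonds form, C9-C2 and C7-O5, so the two molecules become one bicyclic product. In that product C7 bears three oxygens. Inside the old ring, C4-C6 rises to a double bond, C9-C4 drops to a single bond and C6-C7 drops to a single bond. In the aldehyde group, C2-O5 drops to a single bond.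

Now we follow the forecaster. The forecaster reasoned that the methoxy group would push electron density into the ring. It expected the largest share of the highest occupied orbital to sit on C9. The forecaster reasoned that C2 would be the electrophilic end of the carbonyl group, so the first contact should be C9-C2. It expected C7-O5 to trail and close late. The forecaster pictured C9-C2 as the shorter contact at the saddle point and C7-O5 as the clearly longer one. For the height of the barrier, the forecaster argued that the ring would have to give up its own stabilization. It reasoned that a carbonyl group would be a reluctant partner without acid, and it reasoned that the gas phase would offer no polar assistance. The forecaster thought the methoxy group would lower the barrier only modestly. The forecaster judged that the transition state would be central overall because one bond should be well along and the other barely begun.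

We turn to the other side of the board, and to the new carbon-carbon bond. The optimised structure has C9-C2 measuring 1.82 Å at the transition state. The forecast of 2.02 Å for C9-C2 turned out 0.20 Å too long. The path finishes with C9-C2 measuring 1.57 Å at the product end of the path.

The carbon-oxygen contact comes next. Here the saddle point has C7-O5 measuring 2.17 Å at the transition state. The forecast of 2.45 Å for C7-O5 turned out 0.28 Å too long. The path ends this bond at C7-O5 measuring 1.46 Å at the product end of the path.

Next come the bond orders, and bond orders are Wiberg bond orders in the IAO basis and charges are IAO charges, at B3LYP-D3(BJ)/def2-SVP. The two new bonds stand at a C9-C2 bond order of 0.62 at the transition state and a C7-O5 bond order of 0.24. Inside the ring of partner A we read a C4-C6 bond order of 1.62, a C9-C4 bond order of 1.18 and a C6-C7 bond order of 1.20. The carbonyl group of partner B shows a C2-O5 bond order of 1.34. C9-C2 has made 65% of its change in bond order, and C7-O5 has made 28% of its change in bond order. On average the two forming bonds stand at 47% of their change in bond order. The blind forecast that the transition state would be central holds: the transition state is central.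

Now the energies. The level is ωB97X-D/def2-SVP//B3LYP-D3(BJ)/def2-SVP in the gas phase, the energies are given in electronic energy and a barrier is counted from the separated molecules, unless something else is named. We look at the frontier orbitals of the two partners, where the gap from the HOMO of partner A to the LUMO of partner B at B3LYP-D3(BJ)/def2-SVP, 4.6 eV, is smaller than the gap from the HOMO of partner B to the LUMO of partner A at B3LYP-D3(BJ)/def2-SVP, 7.8 eV. Across the new contacts, partner A has given up 0.37 e of charge at the transition state. The cost of reaching the saddle point splits by partner: the 25.4 kcal/mol of electronic energy to distort partner A, the 20.4 kcal/mol of electronic energy to distort partner B and the electronic interaction energy of -36.2 kcal/mol between them add up to the barrier of 9.6 kcal/mol in electronic energy above the separated molecules at B3LYP-D3(BJ)/def2-SVP in the gas phase. For the step as a whole the calculation gives a reaction energy that comes to -8.8 kcal/mol between the separate, relaxed molecules of the two sides, in electronic energy at ωB97X-D/def2-SVP//B3LYP-D3(BJ)/def2-SVP in the gas phase.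

How high is the climb? The barrier in electronic energy above the separated molecules in the gas phase, always with the saddle point and the minima on both sides as optimised at B3LYP-D3(BJ)/def2-SVP, comes to 9.6 kcal/mol at B3LYP-D3(BJ)/def2-SVP, 8.4 kcal/mol at B3LYP-D3(BJ)/6-31G(d), 14.0 kcal/mol at B3LYP-D3(BJ)/def2-TZVP, 12.4 kcal/mol at M06-2X/6-311+G(d,p) and 11.5 kcal/mol at ωB97X-D/def2-SVP. The blind forecast of 23.0 kcal/mol for the barrier in electronic energy above the separated molecules at ωB97X-D/def2-SVP//B3LYP-D3(BJ)/def2-SVP in the gas phase turned out 11.5 kcal/mol too high.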